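A: The forecaster could see the two drawn ends of the step, `[H]/N=[C:6](/[C:4]#[N:7])[O:2][CH:1]=O>>[H]/N=[c:6]1/[n:7][cH:4]1.O=[C:1]=[O:2]`, along with the list of bonds that change and what was asked. It saw no energy, no distance and no bond order.

B: Then let us read the drawing as it did. What has to happen?

A: The reactant `[H]/N=[C:6](/[C:4]#[N:7])[O:2][CH:1]=O` carries a formyl ester oxygen and a cyano group on the same carbon, C6. C1-H1 breaks and C4-H1 forms, so the formyl hydrogen moves to the cyano carbon. C6-O2 breaks, which frees carbon dioxide, and C6-N7 forms, which closes a ring of three atoms. The reacting atoms make up a ring of six at the saddle point.

B: And how did the forecaster reason from that?

A: The forecaster argued that the cyano carbon should be a reluctant acceptor for a hydride-like hydrogen. It reasoned that the small ring would consume much of what carbon dioxide gives back. The forecaster held that hydrogen transfer and ring building would have to be advanced before the system could profit from the loss of carbon dioxide. It therefore expected a late transition state, with C4-H1 expected to be fairly short and C6-O2 expected to be stretched. The barrier was expected to be that of a thermal fragmentation that builds up a small ring.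

B: Now the geometry. Where do the four bonds stand at the saddle point?

A: The calculation gives lengths of 1.25 Å for C4-H1 and 2.38 Å for C6-N7 and 1.53 Å for C1-H1 and 1.97 Å for C6-O2 at the transition state. For reference, the path starts from a C6-O2 distance of 1.37 Å at the reactant end of the path and ends with a C4-H1 distance of 1.10 Å at the product end of the path.

B: Distances alone do not say how far a bond has changed. What about bond orders?

A: A word on definitions: bond orders are Wiberg bond orders in the IAO basis and charges are IAO charges, at B3LYP-D3(BJ)/def2-SVP. By that measure the calculation finds that C4-H1 has covered 65% of the way to its product bond order at the transition state, and that C1-H1 has covered 68% of the way to its product bond order. On the oxygen side, C6-O2 has covered 69% of the way to its product bond order.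

B: And the ring closure?

A: According to the calculation, C6-N7 has covered 15% of the way to its product bond order. Ring building is thus less advanced at the saddle point than the forecaster expected. As for the sequence, along the path C4-H1 changes before C6-N7, and along the path C6-O2 changes before C6-N7.

B: Is there an intermediate hidden in that sequence?

A: The calculation finds that the path has a single stage, with a synchronicity of 0.76 at the transition state. Over the whole set, on average the four forming and breaking bonds stand at 54% of their change in bond order at the transition state.

B: Which motion carries the system over the top?

A: The saddle point has a single imaginary frequency of 624i cm-1. Within that mode, C1-H1 makes up 64% of the stretching of the four forming and breaking bonds in the imaginary mode, and C4-H1 makes up 24% of the stretching of the four forming and breaking bonds in the imaginary mode.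

B: How high is it, then?

A: The convention comes ahead of the number: what follows is electronic energy at ωB97M-V/def2-TZVP on geometries from B3LYP-D3(BJ)/def2-SVP in the gas phase wherever nothing else is named, with each barrier counted from the minimum at the reactant end of the path. The calculation gives a barrier of 72.9 kcal/mol in electronic energy above the minimum at the reactant end of the path at ωB97M-V/def2-TZVP//B3LYP-D3(BJ)/def2-SVP in the gas phase. Across the step it gives a reaction energy of 16.7 kcal/mol in electronic energy between the minima at the two ends of the path at ωB97M-V/def2-TZVP//B3LYP-D3(BJ)/def2-SVP in the gas phase.

B: Take the guesses one at a time. The height?

A: On the height, the blind forecast of 58.0 kcal/mol for the barrier in electronic energy above the minimum at the reactant end of the path at ωB97M-V/def2-TZVP//B3LYP-D3(BJ)/def2-SVP in the gas phase came out 14.9 kcal/mol too low.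

B: The place of the saddle point along the path?

A: On that point, the blind forecast that the transition state would be late does not hold: the transition state is central.

B: The new bond to hydrogen?

A: For that bond, the blind forecast of 1.45 Å for C4-H1 at the transition state came out 0.20 Å too long.

B: And the bond to the leaving oxygen?

A: There, the forecast of 2.00 Å for C6-O2 came out 0.03 Å too long, which counts as a hit.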